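The bonds to deal with, in `O=C1CC[CH:1]=[C:2]1Br.O=[N+]([O-])c1cccc([C:7](=[O:9])[O:8][OH:10])c1>>O=C1CC[C@@H:1]2[C@@:2]1(Br)[O:10]2.O=[N+]([O-])c1cccc([C:7]([OH:9])=[O:8])c1`: C1-O10 and C2-O10 form, H10-O9 forms, and O10-H10 and O10-O8 break. The step drawn here, read from left to right, is an epoxidation of an alkene by a peracid (the Prilezhaev reaction).

I read the left side now. C1 and C2 are the two alkene carbons of a five-membered ring, and C2 carries the bromine beside the ring carbonyl. O10 carries H10 and is joined to O8, and O8 is joined to C7. On the right, O10 bridges C1 and C2 in a three-membered ring. C1-C2 drops to a single bond. On the acid side, O8-C7 rises to a double bond, C7-O9 drops to a single bond, and the former H10 stands on O9.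

I fix the geometry next. The saddle point and the minima on both sides were optimised at B3LYP-D3(BJ)/def2-SVP in gas phase. Every other level is a single point on those geometries. Two questions are open. How high is this saddle point at each level? How far does the reaction energy differ from level to level?

I start at the geometry's own level. What follows is electronic energy at B3LYP-D3(BJ)/def2-SVP in the gas phase, with each barrier counted from the separated molecules, wherever nothing else is named. The calculation finds a barrier of 13.0 kcal/mol in electronic energy above the separated molecules at B3LYP-D3(BJ)/def2-SVP in the gas phase. For the whole step I write down a reaction energy that comes to -44.2 kcal/mol in electronic energy between the separate, relaxed molecules of the two sides at B3LYP-D3(BJ)/def2-SVP in the gas phase.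

I keep the basis set and take the functional with no correction term. This level has a barrier of 18.3 kcal/mol in electronic energy above the separated molecules at B3LYP/def2-SVP//B3LYP-D3(BJ)/def2-SVP in the gas phase. Its figure for the whole step is a reaction energy that comes to -44.0 kcal/mol in electronic energy between the separate, relaxed molecules of the two sides at B3LYP/def2-SVP//B3LYP-D3(BJ)/def2-SVP in the gas phase. Going from B3LYP-D3(BJ)/def2-SVP to B3LYP/def2-SVP//B3LYP-D3(BJ)/def2-SVP, in electronic energy in the gas phase, raises the barrier, counted from the separated molecules, by 5.3 kcal/mol.

Now I return to the geometry's functional and change the basis set. I note a barrier of 15.9 kcal/mol in electronic energy above the separated molecules at B3LYP-D3(BJ)/def2-TZVP//B3LYP-D3(BJ)/def2-SVP in the gas phase. Beside it goes a reaction energy that comes to -41.0 kcal/mol in electronic energy between the separate, relaxed molecules of the two sides at B3LYP-D3(BJ)/def2-TZVP//B3LYP-D3(BJ)/def2-SVP in the gas phase. Going from B3LYP-D3(BJ)/def2-SVP to B3LYP-D3(BJ)/def2-TZVP//B3LYP-D3(BJ)/def2-SVP, in electronic energy in the gas phase, raises the barrier, counted from the separated molecules, by 2.9 kcal/mol.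

On to another functional, with the original basis set. My next entry is a barrier of 16.7 kcal/mol in electronic energy above the separated molecules at PBE0-D3(BJ)/def2-SVP//B3LYP-D3(BJ)/def2-SVP in the gas phase. The step as a whole comes with a reaction energy that comes to -49.1 kcal/mol in electronic energy between the separate, relaxed molecules of the two sides at PBE0-D3(BJ)/def2-SVP//B3LYP-D3(BJ)/def2-SVP in the gas phase. Going from B3LYP-D3(BJ)/def2-SVP to PBE0-D3(BJ)/def2-SVP//B3LYP-D3(BJ)/def2-SVP, in electronic energy in the gas phase, raises the barrier, counted from the separated molecules, by 3.7 kcal/mol.

Two levels remain, and I take ωB97X-D/def2-TZVP next. Here I find a barrier of 26.1 kcal/mol in electronic energy above the separated molecules at ωB97X-D/def2-TZVP//B3LYP-D3(BJ)/def2-SVP in the gas phase. For the whole step I note a reaction energy that comes to -46.7 kcal/mol in electronic energy between the separate, relaxed molecules of the two sides at ωB97X-D/def2-TZVP//B3LYP-D3(BJ)/def2-SVP in the gas phase. Going from B3LYP-D3(BJ)/def2-SVP to ωB97X-D/def2-TZVP//B3LYP-D3(BJ)/def2-SVP, in electronic energy in the gas phase, raises the barrier, counted from the separated molecules, by 13.1 kcal/mol.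

I close the list with ωB97M-V/def2-TZVP. Its entry is a barrier of 26.1 kcal/mol in electronic energy above the separated molecules at ωB97M-V/def2-TZVP//B3LYP-D3(BJ)/def2-SVP in the gas phase. Next to that stands a reaction energy that comes to -46.8 kcal/mol in electronic energy between the separate, relaxed molecules of the two sides at ωB97M-V/def2-TZVP//B3LYP-D3(BJ)/def2-SVP in the gas phase. Going from B3LYP-D3(BJ)/def2-SVP to ωB97M-V/def2-TZVP//B3LYP-D3(BJ)/def2-SVP, in electronic energy in the gas phase, raises the barrier, counted from the separated molecules, by 13.1 kcal/mol.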